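What changes, bond by bond, in `O=[S:5]1(=O)[CH2:1][CH:6]=[CH:3][C@@H:2]1c1ccco1>>O=[S:5]=O.c1coc(/[CH:2]=[CH:3]\[CH:6]=[CH2:1])c1`?

Two bonds have to break, C1-S5 and C2-S5, and the drawing shows no bond forming between atoms that start apart. The step drawn here, read from left to right, is a cheletropic loss of sulfur dioxide from a 3-sulfolene to a diene.

The reactant is a five-membered ring of one sulfur and four carbons, with two oxygens double-bonded to the sulfur and one carbon-carbon double bond in the ring. From S5, the ring runs through C1, C6, C3 and C2 and back to S5. C1 is a methylene carbon with two hydrogens. C2 bears one hydrogen and a furan ring, joined through the furan carbon next to the ring oxygen, and it is a stereocentre with a defined configuration as drawn. C6 and C3 each carry one hydrogen and share the ring's double bond.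

On the product side stand two separate molecules. One is sulfur dioxide: S5 with its two oxygens, now bonded to no carbon. The other is a diene, an open chain of C1, C6, C3 and C2, with a methylene end at C1 and the furan ring at C2. C1-C6 rises to a double bond and C3-C2 rises to a double bond, while C6-C3 drops to a single bond. C2 is no stereocentre on this side, and the C3-C2 double bond is drawn with the furan ring and C6 on the same side.

The energies are electronic, in the gas phase; by reaction energy is meant the difference between the separate, relaxed molecules of the two sides; both levels are run on one set of geometries, from B3LYP-D3(BJ)/def2-SVP. For this step the calculation gives a reaction energy of 1.3 kcal/mol at B3LYP-D3(BJ)/def2-SVP and of 12.8 kcal/mol at ωB97M-V/def2-TZVP; the shift is +11.5 kcal/mol. Among the 493 steps counted for this class, the median shift is +8.8 kcal/mol, with eight of ten between +7.6 kcal/mol and +10.1 kcal/mol; this step is among those counted and lies over that span. Given a further step of the class, add 8.8 kcal/mol to the value at B3LYP-D3(BJ)/def2-SVP, and the result estimates that step's reaction energy at ωB97M-V/def2-TZVP, usually to within 1.3 kcal/mol, as far as that span reaches from the median; such a margin covers the move from one level to the other and says nothing of the error left at the second. On this step: 1.3 kcal/mol plus 8.8 kcal/mol gives 10.1 kcal/mol; at ωB97M-V/def2-TZVP the calculation gives 12.8 kcal/mol; the two values lie 2.7 kcal/mol apart, outside the margin.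

How often such an estimate holds was counted on some computed cases of the class; for further cases it may hold less often.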